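`CN(C)C(=O)C(C)(C)[C@:1]1([Cl:3])[N:9]=[N:4]1`

As someone who makes molecules, I read the drawing before any energy. C1 sits in a three-membered ring with N9 and N4, and those two nitrogens share a double bond across the ring. Cl3 sits directly on C1. The other group on C1 is a carbon with no hydrogen on it: it holds two methyl groups and the carbonyl carbon of a dimethylamide group. The amide is therefore one carbon away from the ring, attached to the neighbour of the reacting carbon.

The reaction as drawn is `CN(C)C(=O)C(C)(C)[C@:1]1([Cl:3])[N:9]=[N:4]1>>CN(C)C(=O)C(C)(C)[C:1][Cl:3].[N:9]#[N:4]`. The step drawn here, read from left to right, is a loss of dinitrogen from a diazirine to a carbene. Reading across the arrow, C1-N9 and C1-N4 both break, and N9-N4 rises to a triple bond in the dinitrogen that leaves. Cl3 stays on C1, and C1 ends up with two bonds, one to chlorine and one to the carbon bearing the methyl groups.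

Three questions are open. How high is the saddle point on the way from the ring to these two products? Where do the products lie against the ring? How far do those two numbers differ from one level of theory to the next?

The saddle point and the minima on both sides were optimised at B3LYP-D3(BJ)/def2-SVP, and each other level here is a single point on those geometries. The level is B3LYP-D3(BJ)/def2-SVP in the gas phase and the energies are given in electronic energy, unless something else is named; a barrier is counted from the reactant at its lowest located minimum. For the climb from the ring to the saddle point, the calculation has a 35.1 kcal/mol barrier above the reactant at its lowest located minimum, in electronic energy at B3LYP-D3(BJ)/def2-SVP in the gas phase. Across the whole step comes a reaction energy of 11.5 kcal/mol between the separate, relaxed molecules of the two sides, in electronic energy at B3LYP-D3(BJ)/def2-SVP in the gas phase.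

Now the single point at B3LYP/def2-SVP. The climb comes out as a 34.8 kcal/mol barrier above the reactant at its lowest located minimum, in electronic energy at B3LYP/def2-SVP//B3LYP-D3(BJ)/def2-SVP in the gas phase. The whole step carries a reaction energy of 7.2 kcal/mol between the separate, relaxed molecules of the two sides, in electronic energy at B3LYP/def2-SVP//B3LYP-D3(BJ)/def2-SVP in the gas phase. From B3LYP-D3(BJ)/def2-SVP to B3LYP/def2-SVP//B3LYP-D3(BJ)/def2-SVP the barrier, counted from the reactant at its lowest located minimum, moves by 0.3 kcal/mol, which counts as about the same; both barriers are in electronic energy in the gas phase.

Next, B3LYP/6-31G(d) keeps that functional and changes the basis set. Here the saddle point stands at a 32.4 kcal/mol barrier above the reactant at its lowest located minimum, in electronic energy at B3LYP/6-31G(d)//B3LYP-D3(BJ)/def2-SVP in the gas phase. For the step as a whole there is a reaction energy of 7.3 kcal/mol between the separate, relaxed molecules of the two sides, in electronic energy at B3LYP/6-31G(d)//B3LYP-D3(BJ)/def2-SVP in the gas phase. From B3LYP-D3(BJ)/def2-SVP to B3LYP/6-31G(d)//B3LYP-D3(BJ)/def2-SVP the barrier, counted from the reactant at its lowest located minimum, falls by 2.7 kcal/mol; both barriers are in electronic energy in the gas phase.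

Finally, with that basis set kept and the functional changed, the climb to the saddle point now reads as a 42.2 kcal/mol barrier above the reactant at its lowest located minimum, in electronic energy at M06-2X/6-31G(d)//B3LYP-D3(BJ)/def2-SVP in the gas phase. The products of the step sit at a reaction energy of 16.6 kcal/mol between the separate, relaxed molecules of the two sides, in electronic energy at M06-2X/6-31G(d)//B3LYP-D3(BJ)/def2-SVP in the gas phase. From B3LYP-D3(BJ)/def2-SVP to M06-2X/6-31G(d)//B3LYP-D3(BJ)/def2-SVP the barrier, counted from the reactant at its lowest located minimum, rises by 7.1 kcal/mol; both barriers are in electronic energy in the gas phase. Outside that comparison, ωB97M-V/def2-TZVP, which benchmarks usually find more accurate, gives this step a reaction energy of +6.2 kcal/mol on the same geometries. ωB97M-V/def2-TZVP also gives this step a barrier of 36.6 kcal/mol, though there it is not clearly the better level.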